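When `FC(F)(F)c1cccc([N:6]=[N+:3]=[N-:7])c1` meets `CO[C:2](C)=[CH2:4]`, which nitrogen bonds to which carbon?

Read the azide along its chain, and you find three nitrogens. N6 carries the benzene ring with its trifluoromethyl group, N3 stands in the middle, and N7 is the terminal nitrogen. Now the alkene: C2 carries the methoxy group and a methyl group, while C4 is the methylene end. Each end of the nitrogen chain can bond to each end of the double bond, and that gives you a fork with two branches.

On the substituted carbon at substituted nitrogen path, you draw `FC(F)(F)c1cccc([N:6]=[N+:3]=[N-:7])c1.CO[C:2](C)=[CH2:4]>>CO[C@:2]1(C)[N:6](c2cccc(C(F)(F)F)c2)[N:3]=[N:7][CH2:4]1`. Here N6-C2 forms and N7-C4 forms. On the substituted carbon at terminal nitrogen path, you draw `FC(F)(F)c1cccc([N:6]=[N+:3]=[N-:7])c1.CO[C:2](C)=[CH2:4]>>CO[C@@:2]1(C)[N:7]=[N:3][N:6](c2cccc(C(F)(F)F)c2)[CH2:4]1`. Here N6-C4 forms and N7-C2 forms. Look at what the two share. Both products are five-membered rings built from N6, N3, N7, C2 and C4, and in both C2-C4 drops to a single bond, as does N3-N6. What differs? The pairing of the atoms: C2 ends up bonded to N6 in one ring and to N7 in the other.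

Before you follow the paths, one convention: the charges are IAO charges and the bond orders are of Wiberg's kind, in the IAO basis, at B3LYP-D3(BJ)/def2-SVP. Three questions are open. How far have the new bonds come at each transition state? How high is each barrier? And what tells the two transition states apart?

Take the substituted carbon at substituted nitrogen path to begin with. At its transition state the reacting atoms form a ring of five atoms, and the same goes for its rival. How far has the bond making gone? The two forming bonds have made 33% of their change in bond order on average at the transition state of the substituted carbon at substituted nitrogen path. Do its two bonds stand level? N7-C4 is further along than N6-C2 at the transition state of the substituted carbon at substituted nitrogen path. Now turn to the substituted carbon at terminal nitrogen path and ask again. The two forming bonds have made 34% of their change in bond order on average at the transition state of the substituted carbon at terminal nitrogen path. Where do these points stand along their paths? The transition state is early in both paths.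

Turn to the barriers, and you need a scale of energy. The level is ωB97M-V/def2-TZVP//B3LYP-D3(BJ)/def2-SVP in the gas phase, the energies are given in electronic energy and a barrier is counted from the separated molecules, unless something else is named. How high does each path go? In the calculation, going from the substituted carbon at substituted nitrogen path to the substituted carbon at terminal nitrogen path raises the barrier in electronic energy above the separated molecules at ωB97M-V/def2-TZVP//B3LYP-D3(BJ)/def2-SVP in the gas phase by 8.0 kcal/mol, from 18.7 kcal/mol to 26.7 kcal/mol. The substituted carbon at substituted nitrogen path is favoured over the substituted carbon at terminal nitrogen path, of the paths computed. You can set a second pair of barriers beside these: the barrier in electronic energy above the separated molecules at B3LYP-D3(BJ)/def2-SVP in the gas phase on the substituted carbon at terminal nitrogen path, 19.5 kcal/mol, is higher than that on the substituted carbon at substituted nitrogen path, 11.2 kcal/mol. And what about the far end of each path, the products? The reaction energy in electronic energy between the separate, relaxed molecules of the two sides at ωB97M-V/def2-TZVP//B3LYP-D3(BJ)/def2-SVP in the gas phase on the substituted carbon at terminal nitrogen path, -28.6 kcal/mol, is higher than that on the substituted carbon at substituted nitrogen path, -31.0 kcal/mol.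

What tells the two transition states apart? Begin with how evenly the two new bonds form. The synchronicity at the transition state of the substituted carbon at substituted nitrogen path, 0.67, is smaller than that at the transition state of the substituted carbon at terminal nitrogen path, 1.00. Next, look at the charges, beginning with the terminal nitrogen. The charge on N7 at the transition state of the substituted carbon at terminal nitrogen path, -0.19 e, is more negative than that at the transition state of the substituted carbon at substituted nitrogen path, -0.15 e. And the two carbons? The substituted carbon at substituted nitrogen path shows a charge of 0.28 e on C2 at the transition state of the substituted carbon at substituted nitrogen path and a charge of -0.35 e on C4. The substituted carbon at terminal nitrogen path shows a charge of 0.21 e on C2 at the transition state of the substituted carbon at terminal nitrogen path and a charge of -0.27 e on C4. Now take the nitrogen that carries the benzene ring. The charge on N6 at the transition state of the substituted carbon at terminal nitrogen path, -0.17 e, is more positive than that at the transition state of the substituted carbon at substituted nitrogen path, -0.25 e. Does the charge on N6 go along with the barrier? In this pair the lower barrier in electronic energy above the separated molecules at ωB97M-V/def2-TZVP//B3LYP-D3(BJ)/def2-SVP in the gas phase goes with the more negative charge on N6 at the transition state.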